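`CC(=O)N(C)c1cc[c:7]([N+:3]#[C-:9])cc1`

C7-C9 and C7-N3 are the two bonds at stake in `CC(=O)N(C)c1cc[c:7]([N+:3]#[C-:9])cc1>>CC(=O)N(C)c1cc[c:7]([C:9]#[N:3])cc1`. As drawn, from left to right, this step is a rearrangement of an isocyanide to a nitrile. The reactant is a benzene ring of six carbons bearing two groups para to each other: an isocyano group, and a tertiary amide nitrogen with a methyl group and an acetyl group on it. The product is a benzonitrile with the same substitution pattern: the amide nitrogen stands para to a cyano group, and the two molecules are isomers. In the reactant, the ring carbon C7 is bonded to N3, and C9 is the terminal atom of the group. In the product, C7 is bonded to C9, and N3 is the terminal atom. C7-C9 is the new bond and C7-N3 is lost; one bond forms, one breaks, and C7 is the atom they share. The formal charges of the drawing sit on the two atoms of the group: N3 carries a positive charge and C9 a negative charge in the reactant, and in the product neither carries one. C7 is formally neutral on both sides. The class is one in which one molecule becomes another; both reaction energies are taken between the reactant and the product, each at its lowest located minimum, the reactant side's energy being taken off the product side's; everything here is at B3LYP-D3(BJ)/def2-SVP in the gas phase, the geometries and harmonic frequencies too; free energies are for ideal gases at 298.15 K, each species at 1 atm. This step's reaction energy is -19.5 kcal/mol in electronic energy and -18.8 kcal/mol in free energy: a correction of +0.7 kcal/mol. By itself the entropy term is +0.3 kcal/mol: no molecule is gained or lost, so little free motion is traded for vibration or back; the rest of the correction, +0.4 kcal/mol, is zero-point energy and thermal enthalpy. Leaving the class aside and counting all 14,077 computed steps in which one molecule becomes another, none larger than 26 non-hydrogen atoms, around a median of 0.0 kcal/mol, four in five of the corrections lie from -1.7 kcal/mol to +2.8 kcal/mol; without a class to go by, the estimate is the electronic reaction energy itself, give or take 2.8 kcal/mol. Narrowed to this class (192 counted steps) the median correction is +0.4 kcal/mol and four in five fall between +0.1 kcal/mol and +0.5 kcal/mol; this step's own correction lies over that range. The class's rule gives a further step's reaction energy in free energy as its electronic reaction energy plus 0.4 kcal/mol, give or take 0.3 kcal/mol, as far as that range reaches from the median; the margins told here describe the correction's spread, not the reaction energy's accuracy. Here the rule by the count of molecules leaves -19.5 kcal/mol as it stands, and the calculation gives -18.8 kcal/mol: a gap of 0.7 kcal/mol, inside that rule's margin of 2.8 kcal/mol. The class's rule, worked likewise: -19.5 kcal/mol plus 0.4 kcal/mol gives -19.1 kcal/mol, 0.3 kcal/mol from the computed -18.8 kcal/mol, inside the class's margin of 0.3 kcal/mol; of the two the class's rule lands nearer; a step beyond the end of the class's range that lies nearer the median can still lie inside the class's margin, which is that range's longer side.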